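How high is the barrier of the step `COC[C:5](/[CH:6]=[N:7]/C)=[C:4](\C)[CH3:1]>>COC/[C:5](=[CH:6]/[NH:7]C)[C:4](C)=[CH2:1]`, how long are the bonds to the moving hydrogen at the transition state, and what does that transition state look like?

At first sight of the structures the forecaster pictured H1 carried from C1 to N7 across a cyclic array in one concerted motion. The step drawn here, read from left to right, is a [1,5] sigmatropic shift of hydrogen from a methyl group, cis to the imine carbon and facing the lone pair of nitrogen, to the nitrogen of a 1-azadiene, giving a dienamine.

The drawing gives the connections. C4 bears two methyl groups, and C1 is the carbon of the one that gives up H1. C4 is double-bonded to C5, which carries the methoxymethyl group and C6. C6 is double-bonded to N7, and N7 bears a methyl group of its own. The bond H1-C1 breaks and the new bond H1-N7 forms. In the same step C1-C4 rises to a double bond and C5-C6 rises to a double bond, while C4-C5 drops to a single bond and C6-N7 drops to a single bond.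

The forecaster reasoned that the barrier had to pay for breaking a methyl carbon-hydrogen bond. It argued that the forming nitrogen-hydrogen bond would give only partial compensation. The forecaster assumed that the diene must take up an s-cis-like arrangement at a further cost. The nitrogen lone pair should make the shift somewhat easier than in an all-carbon analogue. The forecaster judged the methoxymethyl group to be mostly a spectator with a mild cost in the cyclic arrangement. The forecaster concluded with one figure for the barrier from these terms.

For the shape of the saddle point, the forecaster reasoned from the energy of the product. The dienamine was expected to lie close to the conjugated imine or somewhat above it. The forecaster inferred that the transition state should be central, with the hydrogen roughly midway between C1 and N7. It pictured both bonds at a similar stage of their change. The forecaster reasoned that a carbon-hydrogen bond was the longer of the two at equilibrium, so the breaking distance should stand beyond the forming distance at the saddle point.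

The energy comes first: unless the sentence names something else, read every energy as electronic energy at ωB97M-V/def2-TZVP on geometries from B3LYP-D3(BJ)/def2-SVP in the gas phase and every barrier as measured from the minimum at the reactant end of the path. The calculation gives a barrier of 27.9 kcal/mol at ωB97M-V/def2-TZVP//B3LYP-D3(BJ)/def2-SVP in the gas phase, in electronic energy, above the minimum at the reactant end of the path. The blind forecast of 32.0 kcal/mol for the barrier in electronic energy above the minimum at the reactant end of the path at ωB97M-V/def2-TZVP//B3LYP-D3(BJ)/def2-SVP in the gas phase was 4.1 kcal/mol too high. The step as a whole comes with a reaction energy of 0.3 kcal/mol at ωB97M-V/def2-TZVP//B3LYP-D3(BJ)/def2-SVP in the gas phase, in electronic energy, between the minima at the two ends of the path.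

Next comes the geometry. The saddle point on this path carries a single imaginary frequency of 1796i cm-1. The breaking bond shows an H1-C1 distance of 1.10 Å at the reactant end of the path and an H1-C1 distance of 1.39 Å at the transition state. The forecast of 1.38 Å for H1-C1 was 0.01 Å too short, which counts as a hit. The forming bond shows an H1-N7 distance of 1.02 Å at the product end of the path and an H1-N7 distance of 1.33 Å at the transition state. The forecast of 1.30 Å for H1-N7 was 0.03 Å too short, which counts as a hit.

The electronic picture of the same structure needs its conventions: charges are IAO charges and bond orders are Wiberg bond orders in the IAO basis, at B3LYP-D3(BJ)/def2-SVP. The moving atom appears as H1 with a charge of 0.16 e at the reactant end of the path and H1 with a charge of 0.21 e at the transition state. The carbon that gives it up appears as C1 with a charge of -0.39 e at the reactant end of the path and C1 with a charge of -0.46 e at the transition state. The nitrogen that receives it appears as N7 with a charge of -0.28 e at the reactant end of the path and N7 with a charge of -0.27 e at the transition state.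

The skeleton between the two ends of the transfer comes next. The optimised structure has a bond order of 1.33 for C1-C4 and a bond order of 1.33 for C5-C6. Beside these stand a bond order of 1.39 for C4-C5 and a bond order of 1.54 for C6-N7. At the moving hydrogen the values are a bond order of 0.45 for H1-C1 and a bond order of 0.44 for H1-N7.

What remains is how far the bonds have come. H1-N7 stands at 49% of its change in bond order, and H1-C1 stands at 53% of its change in bond order. The two forming and breaking bonds have made 51% of their change in bond order on average. In the motion across the saddle point, H1-N7 makes up 52% of the stretching of the two forming and breaking bonds in the imaginary mode, and H1-C1 makes up 48% of the stretching of the two forming and breaking bonds in the imaginary mode. Along the path the bonds change in one stage. The blind forecast that the transition state would be central holds: the transition state is central.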